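`Fc1cccc([N:3]=[N+:2]=[N-:5])c1.C[C:4](C)=[CH2:8]`

I start with the ring. Five atoms take part: N3, N2, N5, C8 and C4. Three of them come from the azide `Fc1cccc([N:3]=[N+:2]=[N-:5])c1`, two from the alkene `C[C:4](C)=[CH2:8]`. The whole change is `Fc1cccc([N:3]=[N+:2]=[N-:5])c1.C[C:4](C)=[CH2:8]>>C[C:4]1(C)[N:3](c2cccc(F)c2)[N:2]=[N:5][CH2:8]1`.

I read off what is attached. N3 carries the fluorophenyl ring. N2 is the middle nitrogen and holds the formal positive charge. N5 is the terminal nitrogen and holds the formal negative charge. On the alkene side, C4 carries two methyl groups. C8 is the methylene end.

Now the bonds. N3-C4 forms. N5-C8 forms. C4-C8 drops to a single bond. N3-N2 drops to a single bond. That leaves the product `CC1(C)CN=NN1c1cccc(F)c1`, a five-membered ring with one nitrogen-nitrogen double bond inside it and no formal charges.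

I set down my questions and leave them open. How far apart are the atoms of the two new bonds at the top of the climb? Where on the path does the transition state lie? Do the bonds change in one go or in separate stages? How high is the barrier? What remains to be done near the product end?

I need conventions, so I fix them. For the energies, what follows is electronic energy at B3LYP-D3(BJ)/def2-SVP in the gas phase wherever nothing else is named, with each barrier counted from the complex of the two partners. For the bonds, by bond order is meant the Wiberg bond order in the IAO basis, by charge the IAO charge.

I take the staging question now. In the calculation, along the path the bonds change in one stage. That tells me I am looking for one saddle point and no intermediate. I move on.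

Next, the place of the saddle point. I find that the transition state lies at 40% of the stretch of the path in which the bonds change. By the same yardstick, judged by how far the bond changes have come, the transition state is early.

I go to that place and look at the two nitrogen-carbon contacts, one at the carbon with the methyl groups, one at the methylene end. The computed path has this: 40% into the stretch of the path in which the bonds change, the electronic energy at B3LYP-D3(BJ)/def2-SVP in the gas phase stands at 19.9 kcal/mol above the complex of the two partners; N3-C4 is 2.26 Å long (bond order 0.26), N5-C8 is 2.06 Å long (0.41).

The height of the climb is the next thing. The path's own top corresponds to a barrier of 19.9 kcal/mol in electronic energy above the complex of the two partners at B3LYP-D3(BJ)/def2-SVP in the gas phase. On the same geometries the second method returns a barrier of 25.3 kcal/mol in electronic energy above the complex of the two partners at ωB97M-V/def2-TZVP//B3LYP-D3(BJ)/def2-SVP in the gas phase. I keep both numbers side by side and go on.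

How does each new bond progress on its own scale? For one contact, N5-C8 reaches half of its change at 47% of the stretch of the path in which the bonds change. For the other, N3-C4 reaches half of its change at 60% of that stretch.

Now the product end. I look again at the same two distances and their bond orders, and at where the energy stands against the starting complex. Here, 97% into the stretch of the path in which the bonds change, the electronic energy at B3LYP-D3(BJ)/def2-SVP in the gas phase stands at 9.3 kcal/mol below the complex of the two partners; N3-C4 is 1.67 Å long (bond order 0.83), N5-C8 is 1.49 Å long (0.98).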